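`C#CC[C@@H]1C[C@H](n2cccc2[C:7](C)=[O:4])C(=O)O1.[MnH:3]<-1<-2(<-[P:6](C(C)C)(C(C)C)CC[NH:8]2CC[P:1]1(C(C)C)C(C)C)(<-[C-]#[O+])<-[C-]#[O+]`

A: On both sides of this step the five-membered lactone ring with its terminal alkyne side chain stays as drawn, the pyrrole ring on it keeps its bonds, and N8 keeps H8. The acetyl group on that pyrrole carries C7 and O4, and that is where the action lies.

B: Here is the step: `C#CC[C@@H]1C[C@H](n2cccc2[C:7](C)=[O:4])C(=O)O1.[MnH:3]<-1<-2(<-[P:6](C(C)C)(C(C)C)CC[NH:8]2CC[P:1]1(C(C)C)C(C)C)(<-[C-]#[O+])<-[C-]#[O+]>>C#CC[C@@H]1C[C@H](n2cccc2[C@H:7](C)[O-:4])C(=O)O1.[Mn+:3]<-1<-2(<-[P:6](CC[NH:8]1CC[P:1]2(C(C)C)C(C)C)(C(C)C)C(C)C)(<-[C-]#[O+])<-[C-]#[O+]`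

A: What happens here is a hydride transfer from manganese to a carbonyl carbon, which gives an ion pair. As the drawing has it, C7-H3 forms while Mn3-H3 breaks.

B: The origin of geometries and energies is OrbMol v2 (a neural network potential). All three points were calculated as singlets. The two molecules form a single complex at the start.

A: What sits on the metal?

B: The ligands of Mn3 at the start include two carbon monoxide ligands and an amine pincer with two diisopropylphosphino arms.

A: The forecaster was given the drawing, the kind of step, the method and a note on the starting form, but no number. The forecaster judged the hydride on Mn3 quite hydridic, with the phosphine arms and the amine supporting it and the carbon monoxide ligands withdrawing only some density. It reasoned that, with H8 beside it on N8, the approach was outer-sphere and concerted in look, O4 accepting a hydrogen bond from H8 while C7 took H3. It judged the ketone a poor electrophile, as the pyrrole nitrogen pushed density into the carbonyl through the ring and the lactone substituent offset that only in part. It expected the isopropyl groups, and the methyl and ring on C7, to add some strain to the approach. It reasoned that charge separation cost dearly in the gas phase, but that the alkoxide stayed tightly paired with the cationic metal fragment through H8, with the vacant site on the metal drawing the oxygen as well, and it expected a moderately uphill step. It concluded that the barrier had to exceed that climb and that the saddle point lay somewhat late, with Mn3-H3 stretched and C7-H3 still long.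

B: What did the calculation find for the moving hydrogen?

A: C7-H3 comes to 1.68 Å at the saddle point, and at the transition state Mn3-H3 measures 1.74 Å. The guess for C7-H3 in the transition state, 1.50 Å, turned out 0.18 Å too short, and the guess for Mn3-H3 at the transition state, 1.78 Å, came out 0.04 Å too long.

B: And around it?

A: O4···H8 is 1.87 Å in the transition state, and at the transition state N8-H8 reads 1.03 Å. O4-C7 is 1.26 Å at the transition state, and the angle Mn3-H3-C7 measures 146° in the transition structure. Mn3-N8 is 2.14 Å at the saddle point, and Mn3-P6 reads 2.27 Å in the transition state. At the transition state Mn3-P1 is 2.31 Å. Bond lengths at the start and the end are left out, as too few were checked.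

B: What does the second minimum hold?

A: The step ends at an ion pair, in which O4 is held by H8 on N8. Though it is not drawn, at the end H3 is still held by Mn3 as well.

B: And the energies?

A: OrbMol v2 aims to copy ωB97M-V/def2-TZVPD, and a small network trained at this level on like steps corrected its electronic energies. Zero-point energy is missing from the electronic energies, and a hydrogen moves in this step. Counting starts at the starting minimum, in gas-phase electronic energy. The first minimum climbs over an 11.7 kcal/mol barrier. Only one starting arrangement and conformer of the partners was followed. On the barrier the forecaster gave 15.0 kcal/mol, which is 3.3 kcal/mol too high.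

B: And the end of the step?

A: The second minimum sits 3.5 kcal/mol above the first, and it faces a return barrier of 8.2 kcal/mol. The guess for the end minus the start, 7.0 kcal/mol, was 3.5 kcal/mol too high.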